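Let us put the step on the board: `c1cccc2[C@H]([CH:9][C@](c21)(O)CC)c1ccc(cc1)Cn1c(nc2c(cc(nc12)C)C)CCC.[CH2:8]=[CH:4]C(=O)OC>>c1c(ccc(Cn2c(nc3c2nc(cc3C)C)CCC)c1)[C@@H]1c2ccccc2[C@](O)([C@H:9]1[CH2:8][CH:4]C(=O)OC)CC`. Look first at what surrounds the reacting atoms. The substrate carries a five-membered ring fused to a benzene ring. On that ring, C9 bears one hydrogen and the unpaired electron, and it lies between the carbon with the hydroxyl and ethyl groups and the carbon with the aryl group. In the methyl acrylate, C8 is the unsubstituted methylene end and C4 carries the ester group. C9-C8 forms, C8-C4 falls to a single bond, and the product has its radical on C4, next to the ester group. As drawn, the step is an addition of a carbon radical to an alkene with an acceptor group.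

What would we expect from these structures? The forecaster reasoned that the step should be clearly exothermic. The transition state should then be early, with the alkene bond only slightly stretched. The forecaster thought that a nucleophilic radical meeting an electron-poor acrylate would lower the barrier. The groups on either side of C9 should oppose the approach. The forecaster assumed that the partners would bind each other before reacting, and it reasoned that losing part of that binding would add to the barrier.

What we want next are the two carbon-carbon distances at the saddle point. The computation shows C9-C8 measuring 2.30 Å in the transition structure, with C8-C4 of length 1.35 Å at the transition state. On the forming bond, the forecast of 2.30 Å for C9-C8 was right to the printed digit. Beside these we write C8-C4 at 1.32 Å at the path's reactant end and C8-C4 at 1.48 Å in the path's last minimum. The other bond appears as C9-C8 at 1.53 Å at the product end of the path.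

Now the heights, and one convention comes with them: the scale is gas-phase electronic energy, from the complex of both partners. Behind energies and coordinates stands the neural network potential OrbMol v2. For the climb we put down a 7.0 kcal/mol barrier. The blind forecast of 8.0 kcal/mol for the barrier lay 1.0 kcal/mol too high. The balance of the step stands at a reaction energy of -28.0 kcal/mol, from the first minimum to the last. One conformer and arrangement of the partners was followed, and a lower one is not ruled out. The potential was fitted to ωB97M-V in def2-TZVPD.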